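How high is the barrier for this azide, and which of the several possible numbers am I meant to quote?

Let us begin with the groups around the reacting atoms, as drawn in `CC[C@H:1](C[Si](C)(C)C)[C:5](=O)[N:3]=[N+:7]=[N-:4]>>CC[C@H:1](C[Si](C)(C)C)[N:3]=[C:5]=O.[N:7]#[N:4]`. C1 carries an ethyl group, a trimethylsilylmethyl group and one hydrogen, and it is bonded to the carbonyl carbon C5. C5 also holds the azide chain through N3, and N7 and N4 stand beyond it. Comparing the two sides, C1-N3 forms, C1-C5 breaks and N3-N7 breaks. C5-N3 rises to a double bond, the oxygen stays on C5, and N7 leaves with N4 as dinitrogen.

The step drawn here, read from left to right, is a Curtius rearrangement.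

From the structures one would expect C1 to shift readily, since its alkyl branches should ease the electron deficiency developing there. The forecaster reasoned that the silicon-bearing methylene next to C1 would help further. The barrier should then lie somewhat below that of a simple primary alkyl case. The forecaster thought that the triple bond of dinitrogen and the cumulated double bonds of the isocyanate would more than repay the loss of the weak azide linkage.

Before any figure appears, we need a convention: energies are given in electronic energy at ωB97M-V/def2-TZVP//B3LYP-D3(BJ)/def2-SVP in the gas phase, unless something else is named, and a barrier is counted from the reactant at its lowest located minimum.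

Now the height of the saddle point. The calculation finds a 26.8 kcal/mol barrier in electronic energy above the reactant at its lowest located minimum at ωB97M-V/def2-TZVP//B3LYP-D3(BJ)/def2-SVP in the gas phase. The blind forecast of 26.0 kcal/mol for the barrier in electronic energy above the reactant at its lowest located minimum at ωB97M-V/def2-TZVP//B3LYP-D3(BJ)/def2-SVP in the gas phase was 0.8 kcal/mol too low, which counts as a hit.

Next we move through the kinds of energy. Zero-point energy is the energy of vibration that a molecule keeps even in its lowest vibrational state. With that term included, the saddle point stands at a 23.8 kcal/mol barrier in electronic energy with zero-point energy above the reactant at its lowest located minimum at ωB97M-V/def2-TZVP//B3LYP-D3(BJ)/def2-SVP in the gas phase. Enthalpy comes next, as a 24.3 kcal/mol barrier in enthalpy above the reactant at its lowest located minimum at ωB97M-V/def2-TZVP//B3LYP-D3(BJ)/def2-SVP in the gas phase. Harmonic free energy brings a 22.9 kcal/mol barrier in free energy (harmonic, 1 atm) above the reactant at its lowest located minimum at ωB97M-V/def2-TZVP//B3LYP-D3(BJ)/def2-SVP in the gas phase. The treatment of low modes gives a 23.1 kcal/mol barrier in free energy (low modes after Grimme, 1 atm) above the reactant at its lowest located minimum at ωB97M-V/def2-TZVP//B3LYP-D3(BJ)/def2-SVP in the gas phase. The other standard state gives a 22.9 kcal/mol barrier in free energy (harmonic, 1 M) above the reactant at its lowest located minimum at ωB97M-V/def2-TZVP//B3LYP-D3(BJ)/def2-SVP in the gas phase and a 23.1 kcal/mol barrier in free energy (low modes after Grimme, 1 M) above the reactant at its lowest located minimum at ωB97M-V/def2-TZVP//B3LYP-D3(BJ)/def2-SVP in the gas phase.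

Now the starting point of the count. The path itself begins at a minimum of its own, and the calculation reports a 25.9 kcal/mol barrier in electronic energy above the minimum at the reactant end of the path at ωB97M-V/def2-TZVP//B3LYP-D3(BJ)/def2-SVP in the gas phase.

That leaves the question of where the step leads. The path ends with a reaction energy of -55.4 kcal/mol in electronic energy between the minima at the two ends of the path at ωB97M-V/def2-TZVP//B3LYP-D3(BJ)/def2-SVP in the gas phase. A second level gives a reaction energy of -47.6 kcal/mol in electronic energy between the minima at the two ends of the path at B3LYP-D3(BJ)/def2-SVP in the gas phase. The separate molecules give a reaction energy of -53.4 kcal/mol in electronic energy between the separate, relaxed molecules of the two sides at ωB97M-V/def2-TZVP//B3LYP-D3(BJ)/def2-SVP in the gas phase. The blind forecast of -40.0 kcal/mol for the reaction energy in electronic energy between the separate, relaxed molecules of the two sides at ωB97M-V/def2-TZVP//B3LYP-D3(BJ)/def2-SVP in the gas phase was 13.4 kcal/mol too high.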